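In `Cl[C:5]#[N+:8][N-:9]c1ccccc1.CS(=O)(=O)[C:2]#[N:3]>>CS(=O)(=O)[c:2]1[n:9](-c2ccccc2)[n:8][c:5](Cl)[n:3]1`, which bonds have to be made and broken: are C5-N3 and N9-C2 the new ones, and what becomes of C5-N8 and N3-C2? The step drawn here, read from left to right, is a 1,3-dipolar cycloaddition of a nitrile imine to a nitrile. The left side holds two molecules. One, `Cl[C:5]#[N+:8][N-:9]c1ccccc1`, is the nitrile imine: a chain of C5, N8 and N9, with C5 triple-bonded to N8, a formal positive charge on N8 and a formal negative charge on N9. The other, `CS(=O)(=O)[C:2]#[N:3]`, is the nitrile, with C2 triple-bonded to N3. The right side holds one molecule, `CS(=O)(=O)[c:2]1[n:3][c:5](Cl)[n:8][n:9]1-c1ccccc1`, a triazole with a ring of five atoms and no formal charges. Two bonds form, C5-N3 and N9-C2, and each joins an end of the chain to an end of the nitrile. N8 stays bonded to both C5 and N9, and N3 stays bonded to C2. As drawn, no bond breaks: C5-N8 and N3-C2, triple on the left, stand as ring bonds on the right. C5 bears a chlorine atom and N9 a phenyl ring. C2 bears the methylsulfonyl group through its sulfur atom, and N3 bears no substituent. In the product, the phenyl ring and the methylsulfonyl group stand on the adjacent ring atoms N9 and C2, while N3 lies between C2 and the chlorine-bearing C5.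

Reaction energies are differences between the separate, relaxed molecules of the two sides; the energies are electronic, in the gas phase; only the level of the energy changes: the geometries are those of B3LYP-D3(BJ)/def2-SVP. From B3LYP-D3(BJ)/def2-SVP to B3LYP-D3(BJ)/def2-TZVP this step's reaction energy goes from -95.4 kcal/mol to -84.5 kcal/mol; that is a shift of +10.9 kcal/mol. Within the class, over 63 counted steps, the same change of level shifts the reaction energy by +9.2 kcal/mol in the median, by +8.1 kcal/mol to +10.5 kcal/mol in eight of ten; this step is among those counted and lies over that span. With a further step of this class in hand, add 9.2 kcal/mol to the value at B3LYP-D3(BJ)/def2-SVP, and the result estimates its reaction energy at B3LYP-D3(BJ)/def2-TZVP, allowing 1.3 kcal/mol (how far the span above reaches from its median); the margin is on the shift between the two levels alone, not on how accurate either level is. For this step the rule yields -95.4 kcal/mol plus 9.2 kcal/mol, that is -86.2 kcal/mol, where B3LYP-D3(BJ)/def2-TZVP gives -84.5 kcal/mol; 1.7 kcal/mol apart, outside the margin.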